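`C[C:2]1=[CH:8][CH2:1][S:6](=O)(=O)[CH2:5][CH:10]=[C:4]1C#N>>C/[C:2]([CH:8]=[CH2:1])=[C:4](\C#N)[CH:10]=[CH2:5].O=[S:6]=O`

`C[C:2]1=[CH:8][CH2:1][S:6](=O)(=O)[CH2:5][CH:10]=[C:4]1C=O>>C/[C:2]([CH:8]=[CH2:1])=[C:4](\C=O)[CH:10]=[CH2:5].O=[S:6]=O`

As drawn, from left to right, either reaction is a cheletropic loss of sulfur dioxide from a 2,7-dihydrothiepine 1,1-dioxide to a hexa-1,3,5-triene whose middle double bond is cis along the chain.

The cyano member and the formyl member differ at one spot: C4 carries a cyano group in the cyano member and a formyl group in the formyl member. Each starting molecule is a seven-membered ring of six carbons and one sulfur, and S6 carries two oxygens as a sulfone. Going round the ring from sulfur, the atoms run S6, C1, C8, C2, C4, C10, C5 and back to S6. C2 carries a methyl group, and the ring's two double bonds are C2-C8 and C4-C10. In both reactions, two bonds break, C1-S6 and C5-S6, and no new connection between atoms is drawn. C8-C2 and C4-C10 each drop to a single bond, while C1-C8, C2-C4 and C10-C5 each rise to a double bond. The varied group's carbon is attached to C4, an atom that holds neither breaking bond. C4 lies two bonds from C5 through C10, and three bonds from C1 through C2 and C8. Each reaction gives sulfur dioxide and an open chain, C1, C8, C2, C4, C10, C5, with methylene ends at C1 and C5; the methyl group stays on C2 and the varied group on C4.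

Each structure is the one optimised in the gas phase, with the solvent model added by a single-point calculation; the zero of both barriers is the reactant at its lowest located minimum; the kind of energy and the level stay the same throughout: electronic energy, at B3LYP-D3(BJ)/def2-SVP; no lower barrier is named where the two lie within 1.0 kcal/mol.

In the gas phase, the cyano member has a barrier of 21.3 kcal/mol and the formyl member one of 22.3 kcal/mol: 1.0 kcal/mol apart, and so too close to call.

In a conductor-like polarizable continuum model of acetonitrile the calculation gives 22.5 kcal/mol for the cyano member and 23.6 kcal/mol for the formyl member: the two lie 1.1 kcal/mol apart, and the cyano member has the lower barrier.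

With the change of medium the cyano member's barrier moves by +1.2 kcal/mol and the formyl member's by +1.3 kcal/mol; with its sign, as the formyl member's barrier less the cyano member's, the gap reads +1.0 kcal/mol and then +1.1 kcal/mol: a move of 0.1 kcal/mol.

Over 128 counted pairs, made of 92 reactions of this class, a barrier's move has a median size of 1.2 kcal/mol, a gap's move one of 0.3 kcal/mol, and eight of ten gaps move by no more than 0.6 kcal/mol; the order that is called in the gas phase, in 67 pairs, stands in the conductor-like model of acetonitrile in 61, is turned round in none and is too close to call in 6; this pair is among those counted.

When a further pair of the class is taken up, the gap in the conductor-like model of acetonitrile is estimated as the gap in the gas phase, plus or minus 0.6 kcal/mol in eight cases of ten; a single barrier is another matter: its median move, 1.2 kcal/mol, is at least twice the gap's, 0.3 kcal/mol; the 0.6 kcal/mol comes from the spread of the gaps' moves and says nothing of the error of the continuum model.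

This pair's gap moves by 0.1 kcal/mol, within the allowance of 0.6 kcal/mol; the order of the two is too close to call in the gas phase and called in the conductor-like model of acetonitrile, with the cyano member the lower.

How often such an estimate holds was counted on some computed cases of the class; for further cases it may hold less often.

Outside that comparison, on the same geometries, the more reliable ωB97M-V/def2-TZVP gives gas-phase barriers of 37.7 kcal/mol for the cyano member and 39.5 kcal/mol for the formyl member.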